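The bonds to break in `O=[S:3]1(=O)[CH2:6][CH:7]=[CH:4][C:5](c2ccc(Cl)cc2)=[CH:10][CH2:8]1>>O=[S:3]=O.Clc1ccc(/[C:5](=[CH:4]/[CH:7]=[CH2:6])[CH:10]=[CH2:8])cc1` are C6-S3 and C8-S3, and no two atoms that were apart get joined. The step drawn here, read from left to right, is a cheletropic loss of sulfur dioxide from a 2,7-dihydrothiepine 1,1-dioxide to a hexa-1,3,5-triene whose middle double bond is cis along the chain. The left side is one neutral molecule, a seven-membered ring of one sulfur and six carbons. S3 is a sulfone sulfur: it carries two oxygens, each drawn with a double bond, and its other two bonds go to C6 and C8. C6 and C8 are methylene carbons with two hydrogens each. The ring double bonds are C7-C4 and C5-C10. C5 bears the para-chlorophenyl group and no hydrogen, while C4, C7 and C10 bear one hydrogen each. The two methylene carbons differ in their place: C8 stands two bonds from C5, and C6 stands three. The right side is two neutral molecules. One is sulfur dioxide, with S3 bonded to oxygen alone. The other is an open chain of six carbons in the order C6, C7, C4, C5, C10, C8, with C6 and C8 now methylene ends. Along that chain C6-C7 rises to a double bond, C4-C5 rises to a double bond and C10-C8 rises to a double bond. C7-C4 drops to a single bond, and C5-C10 drops to a single bond. For both reaction energies the reactant side's energy is taken off the product side's: a difference between the separate, relaxed molecules of the two sides; the geometries, the harmonic frequencies and the energies all come from one level, B3LYP-D3(BJ)/def2-SVP in the gas phase; the class is one in which one molecule becomes two; 298.15 K, every species an ideal gas at 1 atm. For this step the calculation gives a reaction energy of 13.7 kcal/mol in electronic energy and of -4.2 kcal/mol in free energy: its correction is -17.9 kcal/mol. By itself the entropy term is -15.0 kcal/mol: each of the two products has translation and rotation of its own, where the one reactant had a single share; the rest of the correction, -2.9 kcal/mol, is zero-point energy and thermal enthalpy. Over 8,144 computed steps of every class in which one molecule becomes two (up to 24 non-hydrogen atoms), the corrections centre on a median of -15.1 kcal/mol, with four in five between -17.1 kcal/mol and -13.3 kcal/mol; where no class is known, take 15.1 kcal/mol off the electronic reaction energy and keep a margin of 2.0 kcal/mol. The margin is too narrow for some kinds of splitting, though, which take off about 18 kcal/mol. The 137 steps counted for this class have their median correction at -18.0 kcal/mol, and four in five of the corrections lie between -18.7 kcal/mol and -17.6 kcal/mol; this step's own correction lies inside that range. To estimate the reaction energy in free energy of a further step of this class, take 18.0 kcal/mol off its electronic reaction energy and allow 0.7 kcal/mol, as far as that range reaches from the median; what the margin covers is the correction's spread, not the error of a reaction energy. This step by the coarser rule: -1.4 kcal/mol, against -4.2 kcal/mol from the calculation, a gap of 2.8 kcal/mol, outside that rule's margin of 2.0 kcal/mol. With the class known, 13.7 kcal/mol less 18.0 kcal/mol comes to -4.3 kcal/mol, which leaves 0.1 kcal/mol to the computed -4.2 kcal/mol, inside the class's margin of 0.7 kcal/mol; here the class's rule comes nearer. With the geometries unchanged, a better level, ωB97M-V/def2-TZVP, gives this step an electronic reaction energy of +21.5 kcal/mol. In free energy that makes +3.6 kcal/mol, which is uphill, not downhill.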